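`C[N:4]=[N+:9]=[N-:1].C[C:7](C=O)=[CH2:2]>>C[N:4]1[N:9]=[N:1][C@:7](C)(C=O)[CH2:2]1`

`CC[N:4]=[N+:9]=[N-:1].C[C:7](C=O)=[CH2:2]>>CC[N:4]1[N:9]=[N:1][C@@:7](C)(C=O)[CH2:2]1`

Read from left to right, both reactions drawn here are of one class: each is a 1,3-dipolar cycloaddition of an azide to an alkene.

What stays the same in the methyl member and the ethyl member is the alkene, and the chain of three nitrogens in the azide. The alkene has a methylene end, C2, double-bonded to C7, and C7 carries a methyl group and an aldehyde group. In the azide, N4 carries an alkyl group, N9 stands in the centre of the chain with a formal positive charge, and the terminal N1 bears a formal negative charge. In both members two bonds form, N4-C2 and N1-C7, and the drawing shows no bond that breaks. C2-C7 drops to a single bond, and so does N4-N9. The one group that is changed is the alkyl group on N4: a methyl group in the methyl member, an ethyl group in the ethyl member. It stands directly on N4, an atom that gains a bond in the reaction. Each product is a triazoline, a five-membered ring of N4, N9, N1, C7 and C2, with a double bond between N9 and N1. The methyl and aldehyde groups remain on C7, now a ring carbon bonded to N1 and C2, and the ring methylene C2 is bonded to N4, which still carries its alkyl group.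

All barriers here are electronic energies in the gas phase; no lower barrier is named where the two lie within 1.0 kcal/mol; the zero of both barriers is the separated molecules; one set of geometries, from B3LYP-D3(BJ)/def2-SVP, serves both levels.

The methyl member comes to a barrier of 18.7 kcal/mol at B3LYP/def2-SVP, the ethyl member to one of 18.3 kcal/mol: 0.4 kcal/mol apart, and so too close to call.

At B3LYP-D3(BJ)/def2-SVP one finds a barrier of 12.2 kcal/mol for the methyl member and of 10.7 kcal/mol for the ethyl member: the ethyl member has the lower barrier, by 1.5 kcal/mol.

Going from B3LYP/def2-SVP to B3LYP-D3(BJ)/def2-SVP, the barrier of the methyl member moves by -6.5 kcal/mol, that of the ethyl member by -7.6 kcal/mol; with its sign, as the ethyl member's barrier less the methyl member's, the gap reads -0.4 kcal/mol and then -1.5 kcal/mol: a move of 1.1 kcal/mol.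

Among 648 counted pairs that 640 reactions of the class form, barriers move by 7.5 kcal/mol in the median, gaps by 0.6 kcal/mol, each taken without its sign; in eight of ten pairs the gap moves by 1.2 kcal/mol at most; the order that is called at B3LYP/def2-SVP, in 355 pairs, stands at B3LYP-D3(BJ)/def2-SVP in 294, is turned round in 1 and is too close to call in 60; the count takes in this pair too.

With a further pair of the class in view, the gap at B3LYP-D3(BJ)/def2-SVP is estimated as the gap at B3LYP/def2-SVP, plus or minus 1.2 kcal/mol in eight cases of ten; a barrier by itself moves by 7.5 kcal/mol in the median, at least twice as far as a gap (0.6 kcal/mol); these numbers leave aside how near either level comes to the truth.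

Worked on this pair: a move of 1.1 kcal/mol, within the allowance of 1.2 kcal/mol; and an order that cannot be called at B3LYP/def2-SVP is called at B3LYP-D3(BJ)/def2-SVP: the lower barrier is the ethyl member's.

How often such an estimate holds was counted on some computed cases of the class; for further cases it may hold less often.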